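What has to happen to the bonds in `CC[S@H+:5][Si-:9](c1ccncc1)c1ccncc1>>CC[S:5][SiH:9](c1ccncc1)c1ccncc1`, and how far does the barrier of this step depend on the way it is calculated?

The bond S5-H5 has to break and the bond Si9-H5 has to form. The step drawn here, read from left to right, is a shift of a hydrogen from sulfur to silicon in the Lewis adduct of a silylene with a single thiol molecule, the second half of the insertion into the S-H bond, computed in the gas phase.

Look at the reactant from the sulfur end. S5 carries an ethyl group through its methylene carbon, and it carries H5 and Si9 as well: three bonds, and a formal positive charge as drawn. Si9 is the other charged centre. It has three bonds, one to S5 and one to each of two pyridine rings, and it bears a formal negative charge as drawn. Both rings are six-membered, each with one ring nitrogen, and each is joined to Si9 through the ring carbon opposite that nitrogen. The two formal charges stand on neighbouring atoms, S5 and Si9, and the molecule as a whole is neutral. H5 is the one hydrogen on S5, and the atom that receives it is the atom directly bonded to S5.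

In the product, `CC[S:5][SiH:9](c1ccncc1)c1ccncc1`, the new bond is Si9-H5. Si9 now bears four substituents, the former H5, S5 and the two rings, and its formal charge is gone. S5, also free of formal charge, now has two bonds, to the ethyl group and to Si9.

Counted from the reactant at its lowest located minimum: electronic energies, gas phase, geometries from B3LYP-D3(BJ)/def2-SVP throughout. This step's barrier is 16.8 kcal/mol at M06-2X/def2-TZVP and 17.1 kcal/mol at ωB97M-V/def2-TZVP: it moves by +0.3 kcal/mol. Of its class 141 steps are computed alike: for them that move has a median of +1.0 kcal/mol, and eight of ten lie between +0.7 kcal/mol and +1.3 kcal/mol: this step lies under the lower end of that span. Take what M06-2X/def2-TZVP gives for the barrier of a next step computed alike, add the class's median, and the result estimates the ωB97M-V/def2-TZVP barrier within an allowance of 0.3 kcal/mol: it held in eight of ten or more of these steps. 0.3 kcal/mol is this step's miss with nothing added, 0.7 kcal/mol its miss with the median added (16.8 kcal/mol gives 17.8 kcal/mol, against 17.1 kcal/mol at ωB97M-V/def2-TZVP); the second is outside the allowance; on this step the median added makes the miss larger, not smaller. This step is one of the 141 steps counted.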